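Let us stand at the reactant end of the path, with both molecules intact, and look at what you have in front of you. The reaction as drawn is `COC(=O)[N-:4][N+:8](C)=[CH2:3].FC(F)(F)OC[C:5]#[CH:9]>>COC(=O)[N:4]1[N:8](C)[CH2:3][C:5](COC(F)(F)F)=[CH:9]1`.

The step drawn here, read from left to right, is a 1,3-dipolar cycloaddition of an azomethine imine to an alkyne.

Look at the left-hand partner, `COC(=O)[N-:4][N+:8](C)=[CH2:3]`. What does N8 carry? It has a formal positive charge, a methyl group and a double bond to the methylene carbon C3. Its neighbour N4 carries the formal negative charge and the ester group. Now turn to the right-hand partner, `FC(F)(F)OC[C:5]#[CH:9]`. Here C5 and C9 share a triple bond. Which of these two carbons bears the substituent? C5 does: it holds the methylene group that leads through oxygen to the trifluoromethyl group, while C9 is the terminal carbon with its hydrogen.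

Which atoms end up joined? Compare the two partners with the drawn product, `COC(=O)[N:4]1[N:8](C)[CH2:3][C:5](COC(F)(F)F)=[CH:9]1`. C3-C5 forms between the methylene carbon and the inner alkyne carbon, and N4-C9 forms between the negatively charged nitrogen and the terminal carbon. In the same step, C3-N8 drops to a single bond and C5-C9 drops to a double bond. The drawn product holds a five-membered ring.

You need two conventions for the walk along the path. The bond orders are of Wiberg's kind, in the IAO basis. For the energies, unless something else is named, an energy here is an electronic energy at B3LYP-D3(BJ)/def2-SVP in the gas phase and a barrier is counted from the complex of the two partners.

Begin by putting your finger on C3 and C5, and then on N4 and C9. 1% into the stretch of the path in which the bonds change, the electronic energy at B3LYP-D3(BJ)/def2-SVP in the gas phase stands at 4.0 kcal/mol above the complex of the two partners; C3-C5 is 2.86 Å long (bond order 0.05), N4-C9 is 2.50 Å long (0.08).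

How high is the barrier? The calculation finds a barrier that comes to 8.0 kcal/mol in electronic energy above the complex of the two partners at B3LYP-D3(BJ)/def2-SVP in the gas phase. Beside it stands a barrier that comes to 10.4 kcal/mol in electronic energy above the complex of the two partners at ωB97M-V/def2-TZVP//B3LYP-D3(BJ)/def2-SVP in the gas phase.

Where does the transition state lie? 35% of the stretch of the path in which the bonds change lies before the transition state.

How far have the two new bonds come there? The two forming bonds have made 24% of their change in bond order at the transition state, on average: by that measure (under 40% early, over 60% late) it is early; where it lies on the way, in per cent of the stretch, is another measure.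

Does either bond stand ahead of the other at that point? N4-C9 and C3-C5 are about equally far along at the transition state.

And over the whole stretch, do C3-C5 and N4-C9 change together, or one after the other? Along the path C3-C5 and N4-C9 change together. Mark the place for each bond: C3-C5 has made half of its change by 55% of the stretch of the path in which the bonds change, and N4-C9 has made half of its change by 57% of that stretch. Along the path the bonds change in one stage.

Now go to the far edge of the stretch and look at C3-C5 and N4-C9 once more. 100% into the stretch of the path in which the bonds change, the electronic energy at B3LYP-D3(BJ)/def2-SVP in the gas phase stands at 47.7 kcal/mol below the complex of the two partners; C3-C5 is 1.56 Å long (bond order 0.97), N4-C9 is 1.48 Å long (1.02).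

The point at 100% of that stretch is not the path's end: its energy stands 14.5 kcal/mol above the minimum at the product end of the path. The calculation gives a reaction energy of -62.2 kcal/mol in electronic energy between the minima at the two ends of the path at B3LYP-D3(BJ)/def2-SVP in the gas phase.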